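`O=c1o[cH:6][cH:9][cH:8][cH:7]1.Cc1ccc([CH:3]=[CH2:1])cc1>>Cc1ccc([C@H:3]2[C@@H:7]3C(=O)O[C@@H:6]([CH:9]=[CH:8]3)[CH2:1]2)cc1`

`O=c1o[cH:6][cH:9][cH:8][cH:7]1.c1csc([CH:3]=[CH2:1])n1>>O=C1O[C@@H:6]2[CH:9]=[CH:8][C@H:7]1[C@@H:3](c1nccs1)[CH2:1]2`

Each of the two reactions drawn here, read from left to right, is a Diels-Alder reaction of a 2-pyrone with an alkene.

The pyrone is the diene in both the 4-methylphenyl member and the thiazol-2-yl member, and the partner in each is an alkene with one substituent. The pyrone ring has six members, five carbons and one oxygen, with a carbonyl group on a carbon beside the ring oxygen. C6 is bonded to the ring oxygen and C7 to the carbonyl carbon. The drawn double bonds of the diene are C9-C6 and C7-C8, linked by the single bond C8-C9. In the alkene, the double bond is C3-C1, with C1 a methylene end and C3 the carbon that bears the substituent. In both reactions two bonds form, C7-C3 and C6-C1, and no bond breaks as drawn. In the same step, C8-C9 rises to a double bond, C7-C8 drops to a single bond, C9-C6 drops to a single bond, and C3-C1 drops to a single bond. The one group that is changed stands on C3, an atom that gains a bond. In the 4-methylphenyl member, this group is a benzene ring with a methyl group opposite the point of attachment. In the thiazol-2-yl member, it is a five-membered ring of three carbons, one nitrogen and one sulfur, attached through the carbon between nitrogen and sulfur. Each product is a bridged bicyclic lactone: a six-membered carbon ring with one double bond, spanned by the ester unit of the pyrone. C6 and C7 are the bridgeheads, and the changed group stands on C3, next to C7.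

The energies at both levels rest on the geometries optimised at B3LYP-D3(BJ)/def2-SVP; the zero of both barriers is the separated molecules; two barriers that lie 1.0 kcal/mol or less apart count as too close to call; the numbers compared are electronic energies in the gas phase.

At B3LYP/def2-SVP the calculation gives 24.3 kcal/mol for the 4-methylphenyl member and 22.5 kcal/mol for the thiazol-2-yl member: the thiazol-2-yl member has the lower barrier, by 1.8 kcal/mol.

The 4-methylphenyl member's barrier stands at 13.3 kcal/mol and the thiazol-2-yl member's at 11.7 kcal/mol at B3LYP-D3(BJ)/def2-SVP; the gap is 1.6 kcal/mol, and the lower barrier is the thiazol-2-yl member's.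

With the change of level the 4-methylphenyl member's barrier moves by -11.0 kcal/mol and the thiazol-2-yl member's by -10.8 kcal/mol; the gap, the thiazol-2-yl member's barrier less the 4-methylphenyl member's, goes from -1.8 kcal/mol to -1.6 kcal/mol: a move of 0.2 kcal/mol.

Among 178 counted pairs that 125 reactions of the class form, 11.0 kcal/mol is the median size of a barrier's move and 0.8 kcal/mol that of a gap's; eight of ten gaps move by 1.4 kcal/mol or less; the order that is called at B3LYP/def2-SVP, in 122 pairs, stands at B3LYP-D3(BJ)/def2-SVP in 107, is turned round in 1 and is too close to call in 14; the count takes in this pair too.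

If a further pair of this class is in question, the gap at B3LYP-D3(BJ)/def2-SVP is estimated as the gap at B3LYP/def2-SVP, plus or minus 1.4 kcal/mol in eight cases of ten; against a gap's 0.8 kcal/mol, a barrier's own median move is 11.0 kcal/mol: twice as much or more; what is counted is what the change of level does to a pair's gap, not the error of either level.

The gap of this pair moves by 0.2 kcal/mol, which lies within the 1.4 kcal/mol that covers eight cases of ten; and the order stands: the lower barrier is the thiazol-2-yl member's at B3LYP/def2-SVP and at B3LYP-D3(BJ)/def2-SVP.

How often such an estimate holds was counted on some computed cases of the class; for further cases it may hold less often.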